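Start by looking at which groups sit on and next to the reacting atoms in this reaction: `C[C:6](O)([OH:2])[CH:4](O)O.[H]/[N:8]=[CH:1]\C>>C[C:6](O)=[O:2].C[CH:1]([NH2:8])[CH:4](O)O`. A class means here the same pattern of bonds that form, break or change their order, between the same elements; its members are steps of two public data sets, computed anew.

The molecule on the left is a three-carbon chain with four hydroxyl groups. What sits on C6? A methyl group, one hydroxyl group that stays a spectator, and the hydroxyl group made of O2 and H2, along with the bond to C4. And on C4? One hydrogen, two hydroxyl groups and that same bond to C6. C6 and C4 thus each bear two oxygens. The partner is ethanimine: C1 carries a methyl group and a hydrogen and is double-bonded to N8, and N8 carries one hydrogen. Neither molecule has a formal charge as drawn.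

Which bonds must change? Two bonds break: C4-C6, a carbon-carbon bond of the chain, and H2-O2, the bond of that hydroxyl group. Two bonds form: C4-C1 and N8-H2. C6-O2 rises to a double bond, and C1-N8 drops to a single bond. So where do H2 and C4 end up? H2 passes from O2 to N8, and C4 passes from C6 to C1. All six changes belong to the same step, and at the saddle point the reacting atoms C6, O2, H2, N8, C1 and C4 form a ring of six atoms.

On the product side, C6 now bears its methyl group, its hydroxyl group and a double bond to O2, in acetic acid. C1 now bears an amino group and the carbon C4, which keeps its hydrogen and two hydroxyl groups.

Gas phase, electronic energies, barriers from the separated molecules; the geometries come from B3LYP-D3(BJ)/def2-SVP. This step's barrier reads 56.4 kcal/mol at B3LYP/def2-SVP and 49.6 kcal/mol at B3LYP-D3(BJ)/def2-SVP, a move by -6.8 kcal/mol. Among the 130 steps of its class computed alike the median move is -6.7 kcal/mol; between -8.1 kcal/mol and -5.5 kcal/mol lie eight of ten: this step lies inside that span. In eight of ten or more of these steps the class's median, added to the barrier at B3LYP/def2-SVP, gave the barrier at B3LYP-D3(BJ)/def2-SVP to within 1.4 kcal/mol: on a next step of the class computed alike allow for that much. On this step itself 56.4 kcal/mol with the median added gives 49.7 kcal/mol, 0.1 kcal/mol from the 49.6 kcal/mol at B3LYP-D3(BJ)/def2-SVP: within that allowance; with nothing added the two barriers lie 6.8 kcal/mol apart; this step is one of the 130 steps counted.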